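Note to self, start with what the drawing puts around the reacting atoms: `C[Se@@:1]([CH2:8][C:2](C(F)(F)F)=[CH2:7])=[O:6]>>C[Se:1][O:6][CH2:7][C:2](C(F)(F)F)=[CH2:8]`. On the left, Se1 carries three groups: a methyl group, the doubly bonded oxygen O6 and the methylene carbon C8. C8 is joined to C2, and C2 bears the trifluoromethyl group and a double bond to the terminal methylene carbon C7.

The step drawn here, read from left to right, is a [2,3]-sigmatropic rearrangement of an allylic sulfoxide or selenoxide (the Mislow-Evans type).

So the reactant is an allylic selenoxide. Its three-carbon allyl unit is C8, C2 and C7, it hangs on selenium through C8, and the trifluoromethyl group sits on the middle carbon of that unit. Se1 is drawn with a stereo mark on the left. The methyl group stays on selenium and the trifluoromethyl group stays on C2, and neither of their bonds is on my list of changes.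

That list covers five bonds among Se1, O6, C7, C2 and C8: one forms, one breaks and three change order. The C7-O6 bond forms, joining the oxygen to the terminal carbon of the allyl unit. The C8-Se1 bond breaks, and that takes the allyl unit off selenium. C2-C8 rises to a double bond, C7-C2 drops to a single bond and Se1-O6 drops to a single bond. At the saddle point the reacting atoms form a ring of five.

New on the right: an oxygen bridge from Se1 through O6 to C7, with selenium bearing only the methyl group and O6 and no stereo mark, and C8 as the terminal methylene of the double bond at C2.

Counted from the reactant at its lowest located minimum: electronic energies, gas phase, geometries from B3LYP-D3(BJ)/def2-SVP throughout.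

Between B3LYP-D3(BJ)/def2-SVP and B3LYP-D3(BJ)/def2-TZVP this step's barrier moves by +3.1 kcal/mol: from 8.0 kcal/mol to 11.1 kcal/mol.

The class's own record, 114 steps computed alike: a median move of +5.9 kcal/mol, eight of ten from +2.4 kcal/mol to +7.3 kcal/mol: this step lies inside that span.

What to allow for on a next step of this class computed alike: 3.5 kcal/mol around the barrier at B3LYP-D3(BJ)/def2-SVP with the class's median added, as in eight of ten or more of these steps.

On this step itself 8.0 kcal/mol with the median added gives 13.9 kcal/mol, 2.8 kcal/mol from the 11.1 kcal/mol at B3LYP-D3(BJ)/def2-TZVP: within that allowance; taken as it is, the barrier at B3LYP-D3(BJ)/def2-SVP misses that at B3LYP-D3(BJ)/def2-TZVP by 3.1 kcal/mol; this step is one of the 114 steps counted.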